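The question is how high the barrier of this step is at the level of its geometry, and how far that number differs at the other levels applied to the same structures.

In `C1CC1[C:2]([CH:7]=[CH2:4])=[CH2:1].C/[CH:3]=[CH:5]/[N+](=O)[O-]>>C[C@H:3]1[CH2:1][C:2](C2CC2)=[CH:7][CH2:4][C@@H:5]1[N+](=O)[O-]`, C1 and C4 are the two methylene ends of the diene. C1 stands next to C2, which carries the cyclopropyl group, and C4 stands next to C7, which carries a hydrogen atom. On the other partner, C3 bears the methyl group and C5 bears the nitro group. Two bonds form, C4-C5 and C1-C3, and the product as drawn contains a six-membered ring of carbon atoms. C7-C2 rises to a double bond. C4-C7 drops to a single bond, C2-C1 drops to a single bond and C5-C3 drops to a single bond.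

As drawn, from left to right, this step is a Diels-Alder reaction.

The saddle point and the minima on both sides were optimised at B3LYP-D3(BJ)/def2-SVP in gas phase, and each other level named here is a single point on those geometries. The saddle point is endo, and its reacting atoms form a ring of six atoms. How high does this saddle point stand, what is the reaction energy, and how far do these two numbers differ from level to level?

Energies are given in electronic energy at B3LYP-D3(BJ)/def2-SVP in the gas phase and a barrier is counted from the separated molecules, unless something else is named. On that basis the calculation gives an 8.0 kcal/mol barrier at B3LYP-D3(BJ)/def2-SVP in the gas phase, in electronic energy, above the separated molecules. For the step as a whole it finds a -48.9 kcal/mol reaction energy at B3LYP-D3(BJ)/def2-SVP in the gas phase, in electronic energy, between the separate, relaxed molecules of the two sides.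

The dispersion term comes next. Removing it yields an 18.7 kcal/mol barrier at B3LYP/def2-SVP//B3LYP-D3(BJ)/def2-SVP in the gas phase, in electronic energy, above the separated molecules. The same single point comes with a -40.9 kcal/mol reaction energy at B3LYP/def2-SVP//B3LYP-D3(BJ)/def2-SVP in the gas phase, in electronic energy, between the separate, relaxed molecules of the two sides. At B3LYP-D3(BJ)/def2-SVP, in electronic energy, the D3(BJ) dispersion term lowers the barrier, counted from the separated molecules, by 10.7 kcal/mol.

Now the basis set changes. The new single point brings a 12.6 kcal/mol barrier at B3LYP-D3(BJ)/def2-TZVP//B3LYP-D3(BJ)/def2-SVP in the gas phase, in electronic energy, above the separated molecules. Its energy for the whole step is a -41.0 kcal/mol reaction energy at B3LYP-D3(BJ)/def2-TZVP//B3LYP-D3(BJ)/def2-SVP in the gas phase, in electronic energy, between the separate, relaxed molecules of the two sides. From B3LYP-D3(BJ)/def2-SVP to B3LYP-D3(BJ)/def2-TZVP//B3LYP-D3(BJ)/def2-SVP the barrier, counted from the separated molecules, rises by 4.6 kcal/mol; both barriers are in electronic energy in the gas phase.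

Another functional then enters, with two basis sets. The first of them yields a 10.5 kcal/mol barrier at M06-2X/6-31G(d)//B3LYP-D3(BJ)/def2-SVP in the gas phase, in electronic energy, above the separated molecules, and for the whole step it yields a -54.5 kcal/mol reaction energy at M06-2X/6-31G(d)//B3LYP-D3(BJ)/def2-SVP in the gas phase, in electronic energy, between the separate, relaxed molecules of the two sides. From B3LYP-D3(BJ)/def2-SVP to M06-2X/6-31G(d)//B3LYP-D3(BJ)/def2-SVP the barrier, counted from the separated molecules, rises by 2.5 kcal/mol; both barriers are in electronic energy in the gas phase. The second basis set brings a 12.2 kcal/mol barrier at M06-2X/6-311+G(d,p)//B3LYP-D3(BJ)/def2-SVP in the gas phase, in electronic energy, above the separated molecules, along with a -50.5 kcal/mol reaction energy at M06-2X/6-311+G(d,p)//B3LYP-D3(BJ)/def2-SVP in the gas phase, in electronic energy, between the separate, relaxed molecules of the two sides. From B3LYP-D3(BJ)/def2-SVP to M06-2X/6-311+G(d,p)//B3LYP-D3(BJ)/def2-SVP the barrier, counted from the separated molecules, rises by 4.2 kcal/mol; both barriers are in electronic energy in the gas phase.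

One further functional remains. Its single point gives a 12.7 kcal/mol barrier at ωB97X-D/def2-SVP//B3LYP-D3(BJ)/def2-SVP in the gas phase, in electronic energy, above the separated molecules, along with a -56.8 kcal/mol reaction energy at ωB97X-D/def2-SVP//B3LYP-D3(BJ)/def2-SVP in the gas phase, in electronic energy, between the separate, relaxed molecules of the two sides. From B3LYP-D3(BJ)/def2-SVP to ωB97X-D/def2-SVP//B3LYP-D3(BJ)/def2-SVP the barrier, counted from the separated molecules, rises by 4.7 kcal/mol; both barriers are in electronic energy in the gas phase.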